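Which bonds does `C[C:3](=[O:8])[O:2][CH2:7][CH2:6]C1CCC1>>C[C:3]([OH:8])=[O:2].C1CC([CH:6]=[CH2:7])C1` ask us to make and break?

H6-O8 has to be made, while H6-C6 and C7-O2 have to be broken. The step drawn here, read from left to right, is an ester pyrolysis (syn elimination of an acid from a carboxylic or carbonic ester). On the left stands one molecule, `C[C:3](=[O:8])[O:2][CH2:7][CH2:6]C1CCC1`, an acetate ester. Its carbonyl carbon C3 carries a methyl group, the doubly bonded O8 and the singly bonded O2. O2 is bonded to C7, and C7 to C6, so the alcohol part of the ester is a two-carbon chain with a cyclobutyl ring on C6. Both C7 and C6 are methylene groups, and H6 is one of the two hydrogens on C6. On the right stand two molecules. One is acetic acid, `C[C:3]([OH:8])=[O:2]`, whose carboxyl group holds C3, with O2 as its doubly bonded oxygen and O8 as its hydroxyl oxygen, and the former H6 on O8. The other is vinylcyclobutane, `C1CC([CH:6]=[CH2:7])C1`, in which C7 is the methylene end of the alkene and C6 carries one hydrogen and the cyclobutyl ring. C3-O8 drops to a single bond. O2-C3 rises to a double bond, and so does C6-C7. At the transition state, H6, O8, C3, O2, C7 and C6 form a ring of six atoms.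

The energies are electronic, in the gas phase; by reaction energy is meant the difference between the separate, relaxed molecules of the two sides; only the level of the energy changes: the geometries are those of B3LYP-D3(BJ)/def2-SVP. The reaction energy of this step is 20.7 kcal/mol at B3LYP-D3(BJ)/def2-SVP, 17.5 kcal/mol at ωB97M-V/def2-TZVP; that is a shift of -3.2 kcal/mol. In this class, with 220 steps counted, the median shift is -2.0 kcal/mol and eight of ten fall between -3.3 kcal/mol and -0.9 kcal/mol; among those counted, this step lies inside that span. As to a further step of the class, its reaction energy at B3LYP-D3(BJ)/def2-SVP less 2.0 kcal/mol stands for the one at ωB97M-V/def2-TZVP, give or take 1.3 kcal/mol, as far as that span reaches from the median; it is the shift's spread that the margin measures: how near either level comes to the true value is another matter. On this step: 20.7 kcal/mol less 2.0 kcal/mol gives 18.7 kcal/mol, where ωB97M-V/def2-TZVP gives 17.5 kcal/mol; 1.2 kcal/mol apart, inside the margin.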